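Question: for the step `C[C:1](=O)[N:7](C)N[C:5](=O)[OH:2]>>C[N:7]1N[C:5]1=O.C[C:1](=O)[OH:2]`, how high is the barrier above the reactant, and what is the reaction energy? The convention for both numbers comes next. Bond orders (Wiberg, IAO basis) and IAO charges are ours, at B3LYP-D3(BJ)/def2-SVP on the geometries of the RGD1 data set. The saddle point and the energies are that set's own: electronic energies at B3LYP-D3/TZVP in the gas phase, each side as the set optimised it, each molecule on its own. The set assigned the saddle point to this reaction with a trained classifier, and it reports no path followed from it at a DFT level.

Reading the structures comes before anything else. In the reactant `C[C:1](=O)[N:7](C)N[C:5](=O)[OH:2]` the acetyl carbon C1 is bonded to the methylated nitrogen N7, and the carbamic acid carbon C5 carries the hydroxyl oxygen O2. In the products `C[N:7]1N[C:5]1=O` and `C[C:1](=O)[OH:2]` the partners are exchanged. N7-C5 forms and closes a three-membered ring, C1-O2 forms and gives acetic acid, while C5-O2 breaks and N7-C1 breaks. At the transition state the reacting atoms make up a ring of four atoms.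

How high should such a barrier be? The forecaster reasoned that a nearly square arrangement of the four atoms would give poor overlap at the migrating acetyl carbon. It reasoned that the small ring of the product would make itself felt at the saddle point. The forecaster argued that both carbonyl groups are delocalised, which should stiffen the bonds that must break. With nothing present to assist, one would expect a barrier above that of ordinary acyl transfers. Both breaking bonds were expected to be stretched but interacting, and the forecaster thought that N7-C1 would be the longer because it judged it the weaker and more polarisable.

For the climb, the calculation gives a barrier above the reactant that comes to 87.8 kcal/mol. On that height: the blind forecast of 50.0 kcal/mol for the barrier came out 37.8 kcal/mol too low. The balance between the two sides is a 57.0 kcal/mol reaction energy, and the back reaction meets a reverse barrier above the separate products that comes to 30.7 kcal/mol.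

Now the geometry of the four-membered ring. The optimised saddle point has lengths of 1.51 Å for N7-C5 and 1.73 Å for C1-O2 and 1.93 Å for C5-O2 and 1.66 Å for N7-C1 at the transition state. The forecast of 1.90 Å for C5-O2 came out 0.03 Å too short, which counts as a hit. As for the nitrogen-carbon bond, the forecast of 2.00 Å for N7-C1 came out 0.34 Å too long. The bond orders say how far the two breaking bonds have changed: the bond order of N7-C1 at the transition state, 0.64, is larger than that of C5-O2, 0.33. Over all four bonds, on average the four forming and breaking bonds stand at 58% of their change in bond order at the transition state, and the transition state is central.

Answer: a barrier of 87.8 kcal/mol above the reactant at B3LYP-D3/TZVP; a reaction energy of 57.0 kcal/mol at B3LYP-D3/TZVP.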